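The 2-pyridyl member is `C[N+:5](=[CH2:6])[N-:8]C(=O)C(F)(F)F.c1ccc([C:3]#[CH:4])nc1>>C[N:5]1[CH2:6][C:3](c2ccccn2)=[CH:4][N:8]1C(=O)C(F)(F)F`, and the 4-fluorophenyl member is `C[N+:5](=[CH2:6])[N-:8]C(=O)C(F)(F)F.Fc1ccc([C:3]#[CH:4])cc1>>C[N:5]1[CH2:6][C:3](c2ccc(F)cc2)=[CH:4][N:8]1C(=O)C(F)(F)F`.

The pair shown is made of two reactions of a single class: each time, from left to right as drawn, a 1,3-dipolar cycloaddition of an azomethine imine to an alkyne.

One group separates the two reactions: the substituent on C3 of the alkyne is a 2-pyridyl ring in the 2-pyridyl member and a 4-fluorophenyl ring in the 4-fluorophenyl member. The left-hand side of each reaction holds two separate molecules. One is the same azomethine imine in both members: N5 carries a methyl group and the positive formal charge and is joined by a double bond to the methylene carbon C6, while N8, bonded to N5, carries the negative formal charge and a trifluoroacetyl group. The other is a terminal alkyne with a triple bond between C3 and C4. The right-hand side of each reaction is a single molecule with a five-membered ring and no formal charges. Its ring runs N5, C6, C3, C4, N8 and back to N5. The new bonds are C6-C3 and N8-C4. No bond between the labelled atoms is gone: C6-N5 drops to a single bond, and C3-C4 drops to a double bond. The changed group stands on C3 on both sides, directly on an atom whose bonds change. In the 2-pyridyl ring, the nitrogen is next to the ring carbon attached to C3. In the 4-fluorophenyl ring, the fluorine stands on the ring carbon opposite that attachment.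

The structures of reactants and products were optimised once, at B3LYP-D3(BJ)/def2-SVP, and their harmonic frequencies come from that level too; neither the level nor the medium changes: each number is a reaction energy at B3LYP-D3(BJ)/def2-SVP in the gas phase; which member has the lower, that is the more negative, reaction energy is said only for differences above 1.0 kcal/mol; both reaction energies are defined alike: the difference between the separate, relaxed molecules of the two sides, with the left-hand side subtracted; each free energy is that of ideal gases at 1 atm and 298.15 K; both reactions join two molecules into one; the entropy lost with the free motion of two molecules enters only the free energy, with a plus sign.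

The 2-pyridyl member's reaction energy in electronic energy amounts to -66.1 kcal/mol, the 4-fluorophenyl member's to -61.4 kcal/mol; the two differ by 4.7 kcal/mol, with the 2-pyridyl member the lower.

The reaction energies in free energy are -47.7 kcal/mol (the 2-pyridyl member) and -43.5 kcal/mol (the 4-fluorophenyl member); the 2-pyridyl member's reaction energy is the lower of the two, by 4.2 kcal/mol.

The 4-fluorophenyl member's reaction energy less the 2-pyridyl member's equals the energy of an exchange on paper, in which the 4-fluorophenyl member's reaction runs forwards and the 2-pyridyl member's backwards.

The 2-pyridyl member's reaction energy shifts by +18.4 kcal/mol between electronic energy and free energy; the 4-fluorophenyl member's shifts by +17.9 kcal/mol; the difference was +4.7 kcal/mol and becomes +4.2 kcal/mol: a change of 0.5 kcal/mol.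

In this class, where 263 pairs of 257 reactions are counted, this change of the kind of energy shifts a reaction energy by 18.0 kcal/mol and the difference within a pair by 0.5 kcal/mol, median sizes; in eight pairs out of ten the difference changes by at most 1.0 kcal/mol; ranking is possible in electronic energy for 197 pairs: in free energy the ranking comes out the same in 194, opposite in none, too close to call in 3; this pair was itself counted for the class.

If a further pair from the class is to be judged, the difference in electronic energy serves as the estimate in free energy, to within 1.0 kcal/mol eight times out of ten; the ranking is kept in 194 of 197 ranked pairs; one reaction energy alone shifts by 18.0 kcal/mol in the median, at least double the 0.5 kcal/mol of a difference; agreement between the two settings is counted; the accuracy of the harmonic treatment is a separate matter.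

In this pair the difference changes by 0.5 kcal/mol, within the rule's 1.0 kcal/mol; in electronic energy as in free energy, the lower reaction energy belongs to the 2-pyridyl member.

How often such an estimate holds was counted on some computed cases of the class; for further cases it may hold less often.

The electronic reaction energies are better taken from ωB97M-V/def2-TZVP, which on the same geometries gives -62.5 kcal/mol for the 2-pyridyl member and -58.2 kcal/mol for the 4-fluorophenyl member.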